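A: Take `N#C[C:3]1(C#N)[CH2:1][N:8]1c1ccc(Cl)cc1>>N#C[C-:3](C#N)[N+:8](c1ccc(Cl)cc1)=[CH2:1]`: C3-C1 breaks, N8-C1 rises to a double bond, and no pair of atoms gains a bond it lacked.

B: What is the ring in the reactant?

A: The reactant as drawn holds a three-membered ring of two carbons and one nitrogen.

B: And what hangs on each ring atom?

A: C3 carries both cyano groups, C1 is a methylene carbon with two hydrogens, and N8 carries a phenyl ring with chlorine para to the nitrogen.

B: So the bond that breaks is the one between the two carbons, and both ring bonds to nitrogen survive the step?

A: Yes. N8 keeps its single bond to C3 and its bond to the phenyl ring, and the ring opens to a chain of C3, N8 and C1.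

B: Where do the electrons go if you push arrows?

A: The pair of C3-C1 stays on C3 as a lone pair, and the lone pair on N8 becomes the second bond to C1.

B: What charges does the product carry as drawn?

A: N8 bears a formal plus charge and C3 a formal minus charge, and the product as a whole is neutral, as the reactant is.

B: Does the carbon with the minus charge still hold both cyano groups?

A: Both stay on C3, the chlorophenyl group stays on N8, and the two hydrogens stay on C1, now the methylene end of the chain.

B: How high is the pass between the closed ring and the open chain?

A: Energies are electronic, at B3LYP-D3(BJ)/def2-SVP; the barrier is counted from the minimum at the reactant end of the path; each number in a solvent rests on single points at the gas-phase geometries and is set against the gas phase; 0.5 kcal/mol or less counts as about the same.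

B: The calculation assigns this ring opening a barrier of 24.5 kcal/mol in the gas phase.

A: In acetonitrile the conductor-like model lowers the barrier by 2.0 kcal/mol and SMD lowers it by 1.8 kcal/mol.

B: In toluene the conductor-like model lowers the barrier by 0.9 kcal/mol and SMD lowers it by 1.2 kcal/mol.

A: Of the two solvents in the conductor-like model, acetonitrile gives the lower barrier, by 1.1 kcal/mol.

B: Charges are IAO charges.

A: The labelled atoms are C3, C1 and N8 of the drawn ring, and at them C3-C1 breaks and N8-C1 rises to a double bond.

B: The labelled atoms bear 0.15 e less charge, whatever its sign, at the transition state than at the reactant end of the path.

A: Take 100 steps computed alike whose labelled atoms bear over 0.10 e less charge, signs aside, at the transition state: acetonitrile in the conductor-like model lowers the barrier in 31 of them, leaves it about the same in 35 and raises it in 34; this step is among the 31 with the lower barrier; in SMD acetonitrile lowers this step's barrier. With the geometries unchanged, a better level, ωB97M-V/def2-TZVP, gives this step a gas-phase barrier of 32.6 kcal/mol.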